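`C=CC[N:6]=[N+:5]=[N-:9].FC[C:2]#[CH:8]`

I start with the reacting atoms. On the azide, N6 carries the allyl group, while N5 and N9 carry no other group. On the alkyne, C2 carries the fluoromethyl group and C8 carries a hydrogen. I write the step down: `C=CC[N:6]=[N+:5]=[N-:9].FC[C:2]#[CH:8]>>C=CC[n:6]1[n:5][n:9][c:2](CF)[cH:8]1`. Two bonds form: N6-C8 and N9-C2. The product holds a five-membered ring. As drawn, from left to right, this step is a 1,3-dipolar cycloaddition of an azide to an alkyne.

How high is the climb? The forecaster reasoned that bending the linear azide and the linear alkyne would be the main cost. The forecaster judged that the fluoromethyl group would help only slightly. The allyl group should contribute little as well. And where does the step end? The forecaster reasoned that two pi bonds would be traded for two new single bonds. The new triazole ring should add further stabilisation.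

Now I commit to a convention. Unless something else is named, an energy here is an electronic energy at ωB97M-V/def2-TZVP on geometries from B3LYP-D3(BJ)/def2-SVP in the gas phase and a barrier is counted from the separated molecules. The calculation gives a barrier of 17.0 kcal/mol above the separated molecules, in electronic energy at ωB97M-V/def2-TZVP//B3LYP-D3(BJ)/def2-SVP in the gas phase. The blind forecast of 26.0 kcal/mol for the barrier in electronic energy above the separated molecules at ωB97M-V/def2-TZVP//B3LYP-D3(BJ)/def2-SVP in the gas phase proved 9.0 kcal/mol too high.

Next I change the kind of energy, one move at a time. With zero-point energy, I have a barrier of 17.8 kcal/mol above the separated molecules, in electronic energy with zero-point energy at ωB97M-V/def2-TZVP//B3LYP-D3(BJ)/def2-SVP in the gas phase. Enthalpy gives a barrier of 17.4 kcal/mol above the separated molecules, in enthalpy at ωB97M-V/def2-TZVP//B3LYP-D3(BJ)/def2-SVP in the gas phase. Free energy brings a barrier of 30.0 kcal/mol above the separated molecules, in free energy (harmonic, 1 atm) at ωB97M-V/def2-TZVP//B3LYP-D3(BJ)/def2-SVP in the gas phase.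

I need the low modes straight. The treatment after Grimme gives each vibration an entropy between that of a harmonic oscillator and that of a free rotor, nearer the rotor the softer the vibration, while zero-point energy and enthalpy stay harmonic. Applying it, I reach a barrier of 30.5 kcal/mol above the separated molecules, in free energy (low modes after Grimme, 1 atm) at ωB97M-V/def2-TZVP//B3LYP-D3(BJ)/def2-SVP in the gas phase.

The standard state is my next move. Here I write a barrier of 28.1 kcal/mol above the separated molecules, in free energy (harmonic, 1 M) at ωB97M-V/def2-TZVP//B3LYP-D3(BJ)/def2-SVP in the gas phase. With the soft modes treated as above, I write a barrier of 28.6 kcal/mol above the separated molecules, in free energy (low modes after Grimme, 1 M) at ωB97M-V/def2-TZVP//B3LYP-D3(BJ)/def2-SVP in the gas phase.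

Now I hold the structures still and change the level. Keeping the structures of the saddle point and of the minima on both sides as B3LYP-D3(BJ)/def2-SVP gave them, the barrier in electronic energy above the separated molecules in the gas phase is 11.1 kcal/mol at B3LYP-D3(BJ)/def2-SVP, 15.2 kcal/mol at B3LYP-D3(BJ)/def2-TZVP, 19.1 kcal/mol at M06-2X/def2-TZVP, 14.9 kcal/mol at ωB97X-D/def2-SVP and 17.0 kcal/mol at ωB97M-V/def2-TZVP. I take the shifts one at a time. Set against B3LYP-D3(BJ)/def2-SVP, B3LYP-D3(BJ)/def2-TZVP//B3LYP-D3(BJ)/def2-SVP raises the barrier, counted from the separated molecules, by 4.1 kcal/mol; both barriers are in electronic energy in the gas phase. Set against B3LYP-D3(BJ)/def2-SVP, ωB97X-D/def2-SVP//B3LYP-D3(BJ)/def2-SVP raises the barrier, counted from the separated molecules, by 3.8 kcal/mol; both barriers are in electronic energy in the gas phase. Set against B3LYP-D3(BJ)/def2-SVP, M06-2X/def2-TZVP//B3LYP-D3(BJ)/def2-SVP raises the barrier, counted from the separated molecules, by 8.0 kcal/mol; both barriers are in electronic energy in the gas phase.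

That leaves the destination. The path ends with a reaction energy of -73.7 kcal/mol between the minima at the two ends of the path, in electronic energy at ωB97M-V/def2-TZVP//B3LYP-D3(BJ)/def2-SVP in the gas phase. I also note a reaction energy of -72.4 kcal/mol between the minima at the two ends of the path, in electronic energy at B3LYP-D3(BJ)/def2-SVP in the gas phase. The separate molecules show a reaction energy of -77.1 kcal/mol between the separate, relaxed molecules of the two sides, in electronic energy at ωB97M-V/def2-TZVP//B3LYP-D3(BJ)/def2-SVP in the gas phase. The blind forecast of -55.0 kcal/mol for the reaction energy in electronic energy between the separate, relaxed molecules of the two sides at ωB97M-V/def2-TZVP//B3LYP-D3(BJ)/def2-SVP in the gas phase proved 22.1 kcal/mol too high.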